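`C[C@]1(C(F)(F)F)C[C@@H:8]2[CH:1]=[N:7][C@@:3]1(C)[N:6]=[N:4]2`

C3 carries a methyl group and is bonded to a ring carbon that bears a second methyl group and a trifluoromethyl group. C8 carries one hydrogen and is bonded to a methylene group, which links it to that same quaternary carbon. C1 carries one hydrogen, and the nitrogens N4, N6 and N7 carry no substituent. The step as drawn is `C[C@]1(C(F)(F)F)C[C@@H:8]2[CH:1]=[N:7][C@@:3]1(C)[N:6]=[N:4]2>>C[C@]1(C(F)(F)F)C[CH:8]=[CH:1][N:7]=[C:3]1C.[N:4]#[N:6]`.

How is the reactant built? C3 and C8 are its two bridgeheads, and three bridges of two atoms each join them. One bridge runs from C8 through C1 and N7 to C3, with a double bond between C1 and N7. A second runs from C8 through N4 and N6 to C3, with a double bond between the two nitrogens. The third is the methylene carbon and the quaternary carbon.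

Which bridge leaves? The two nitrogens N4 and N6 depart as dinitrogen, `N#N`, and the remaining atoms form `CC1=NC=CC[C@]1(C)C(F)(F)F`. This product has one ring, and that ring is six-membered.

What must happen to the bonds? C3-N6 and N4-C8 break, and these are the two links between the nitrogen bridge and the bridgeheads. No bond forms between atoms that were previously unbonded. The chain C3, N7, C1, C8 holds one double bond in the reactant and two in the product, with a single bond at its centre.

What remains untouched? Every bond at the quaternary carbon stays as drawn, including those to the methyl and trifluoromethyl groups. The reactant has three stereocentres as drawn, and the product has one, at that quaternary carbon.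

How high is the saddle point between these structures?

No structure was relaxed in a solvent: each number there rests on single points at the gas-phase geometries and is set against the gas phase; energies are electronic, at B3LYP-D3(BJ)/def2-SVP, the barrier counted from the minimum at the reactant end of the path; 0.5 kcal/mol or less counts as about the same.

In the calculation, this loss of dinitrogen has a barrier of 6.4 kcal/mol in the gas phase.

In the conductor-like model acetonitrile raises the barrier by 1.9 kcal/mol and toluene raises it by 1.0 kcal/mol.

In SMD acetonitrile raises the barrier by 2.4 kcal/mol and toluene raises it by 1.1 kcal/mol.

For each solvent the two continuum models, the conductor-like one and SMD, give barriers within 0.5 kcal/mol of each other.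

By charge is meant the IAO charge.

The labelled atoms as drawn are the ring carbons C1, C3 and C8 and the nitrogens N4, N6 and N7; at them C3-N6 and N4-C8 break, C3-N7 and C8-C1 rise to double bonds, N6-N4 rises to a triple bond, and C1-N7 drops to a single bond.

At the transition state the labelled atoms bear about as much charge, signs aside, as at the reactant end of the path.

Take 100 steps computed alike whose labelled atoms bear about as much charge, signs aside, at the transition state: acetonitrile in the conductor-like model lowers the barrier in 51 of them, leaves it about the same in 33 and raises it in 16; this step is among the 16 with the higher barrier; in SMD acetonitrile raises this step's barrier.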